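The bonds to be made and broken can be read from `C[N:1]([SiH3:7])[C:3](c1ccc(C#N)cc1)=[O:4]>>C/[N:1]=[C:3](\c1ccc(C#N)cc1)[O:4][SiH3:7]`: Si7-O4 forms and Si7-N1 breaks. As drawn, from left to right, this step is a 1,3-shift of a silyl group from nitrogen to oxygen. On the left stands an amide. Its nitrogen, N1, has three neighbours: the carbon of a methyl group, the silicon Si7, and the carbonyl carbon C3. Si7 bears three hydrogens and has N1 as its only other neighbour. C3 is double-bonded to O4 and also bears a phenyl ring with a cyano group at the para position. O4 is terminal on this side, bonded to C3 alone. On the right stands a silyl imidate. N1 has two neighbours here, the methyl carbon and C3, while O4 has two neighbours, C3 and Si7. N1-C3 rises to a double bond, and C3-O4 drops to a single bond. This double bond is drawn with the methyl group on N1 trans to O4 and cis to the aryl ring on C3. One molecule stands on each side of the arrow, and the two are isomers. Electronic energies in the gas phase are used throughout; a reaction energy is the difference between the reactant and the product, each at its lowest located minimum; the geometries come from B3LYP-D3(BJ)/def2-SVP and stay the same at both levels. At B3LYP/def2-SVP this step's reaction energy is 3.5 kcal/mol; at B3LYP-D3(BJ)/def2-SVP it is 4.6 kcal/mol; that is a shift of +1.1 kcal/mol. Over 198 counted steps of this class, the shift has its median at +1.9 kcal/mol; +1.0 kcal/mol to +3.6 kcal/mol holds eight of ten; this step is among those counted and lies inside that span. With a further step of this class in hand, add 1.9 kcal/mol to the value at B3LYP/def2-SVP, and the result estimates that step's reaction energy at B3LYP-D3(BJ)/def2-SVP, give or take 1.7 kcal/mol (how far that span reaches from its median); what the margin covers is the shift's spread among the counted steps, not the error of either level. Applied to this step, the rule turns 3.5 kcal/mol into 5.4 kcal/mol (plus 1.9 kcal/mol), against 4.6 kcal/mol at B3LYP-D3(BJ)/def2-SVP; the two values lie 0.8 kcal/mol apart, inside the margin.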